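Put yourself in the forecaster's seat for a moment. It could see the two structures, the bonds that change, the level and the medium, and it could see no number from any calculation. You start from the same drawing, so look at it closely: `C[C:2](C)=[S+:7][O-:6].c1cncc(C[C:1]#[CH:9])c1>>C[C:2]1(C)[S:7][O:6][C:1](Cc2cccnc2)=[CH:9]1`. The step drawn here, read from left to right, is a 1,3-dipolar cycloaddition of a sulfine (a thiocarbonyl oxide) to an alkyne. Partner A is `C[C:2](C)=[S+:7][O-:6]`, which bears C2, O6 and S7, and partner B is `[CH:9]#[C:1]Cc1cccnc1`, which bears C1 and C9.

What can you read off without a computer? C2 carries two methyl groups and is double-bonded to S7, which bears O6. S7 has a formal positive charge and O6 a formal negative one. On the other side, C9 is the terminal alkyne carbon and C1 carries the pyridylmethyl group. Two bonds form, C2-C9 and O6-C1. C2-S7 drops to a single bond, and C9-C1 is drawn triple on the left and double on the right. The product holds a five-membered ring. Its members are C2, S7, O6, C1 and C9.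

Now follow the forecast. The forecaster judged the alkyne unactivated, with only a pyridylmethyl group on it. The forecaster thought that the two methyl groups on C2 would slow the approach of that end. The forecaster expected the empty orbital on C2 to meet the filled alkyne orbital, which it thought larger on C9. From this the forecaster inferred that C2-C9 would be the shorter forming distance at the transition state and that O6-C1 would stay noticeably longer. The forecaster reasoned that combining two molecules would pay an entropic price and that an unactivated alkyne would add an electronic barrier. The forecaster reasoned that a strongly exergonic step should avoid a late transition state, and it concluded that the transition state would be central.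

Now turn to the calculation, and begin with the geometry. The saddle point it locates has a single imaginary frequency of 439i cm-1. Of the stretching of the two forming bonds in the imaginary mode, C2-C9 makes up 63%. Along the path the bonds change in one stage.

How long is the new carbon-carbon contact? The finished ring has C2-C9 measuring 1.51 Å at the product end of the path, while the transition state has C2-C9 measuring 2.17 Å at the transition state. The forecast of 2.20 Å for C2-C9 was 0.03 Å too long, which counts as a hit.

Take the carbon-oxygen contact in the same way. The finished ring has O6-C1 measuring 1.36 Å at the product end of the path, and the transition state has O6-C1 measuring 2.23 Å at the transition state. The forecast of 2.35 Å for O6-C1 was 0.12 Å too long, which counts as a hit.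

Lengths are one measure, so how far have the bonds come by another? Charges are IAO charges and bond orders are Wiberg bond orders in the IAO basis, at B3LYP-D3(BJ)/def2-SVP. For the two forming bonds, the optimised structure has a C2-C9 bond order of 0.36 at the transition state and an O6-C1 bond order of 0.26. Among the bonds present in the reactants, you find a C2-S7 bond order of 1.28, a C9-C1 bond order of 2.48 and an S7-O6 bond order of 1.15. Put on a scale of change, C2-C9 stands at 36% of its change in bond order, and O6-C1 stands at 24% of its change in bond order. On average the two forming bonds stand at 30% of their change in bond order. The blind forecast that the transition state would be central does not hold: the transition state is early.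

Does charge pass between the molecules on the way up? Partner B has given up 0.04 e of charge at the transition state, and partner A has taken up 0.04 e of charge at the transition state.

So what does it cost to reach this point? What follows is free energy (harmonic, 1 atm) at B3LYP-D3(BJ)/def2-TZVP on geometries from B3LYP-D3(BJ)/def2-SVP in the gas phase wherever nothing else is named, with each barrier counted from the separated molecules. Begin by separating the climb into what each partner pays and what the pair gets back. The 16.1 kcal/mol of electronic energy to distort partner A, the 9.7 kcal/mol of electronic energy to distort partner B and the electronic interaction energy of -12.6 kcal/mol between them add up to the barrier of 13.2 kcal/mol in electronic energy above the separated molecules at B3LYP-D3(BJ)/def2-SVP in the gas phase.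

What happens to that electronic climb once a continuum surrounds the molecules? Going from the gas phase to the SMD (solvation model based on density) continuum model of toluene at B3LYP-D3(BJ)/def2-SVP, in electronic energy, raises the barrier, counted from the separated molecules, by 1.7 kcal/mol. Going from the gas phase to the SMD (solvation model based on density) continuum model of acetonitrile at B3LYP-D3(BJ)/def2-SVP, in electronic energy, raises the barrier, counted from the separated molecules, by 2.6 kcal/mol.

And how does the whole step balance, from the two reactants to the ring? The calculation has a -25.5 kcal/mol reaction energy in free energy (harmonic, 1 atm) between the separate, relaxed molecules of the two sides at B3LYP-D3(BJ)/def2-TZVP//B3LYP-D3(BJ)/def2-SVP in the gas phase.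

That leaves the height of the free-energy barrier, which you can now read across the methods. On the geometries optimised at B3LYP-D3(BJ)/def2-SVP, the saddle point's and those of the minima on both sides, the barrier in free energy (harmonic, 1 atm) above the separated molecules in the gas phase comes to 26.7 kcal/mol at B3LYP-D3(BJ)/def2-SVP, 33.6 kcal/mol at B3LYP/6-31G(d), 37.0 kcal/mol at M06-2X/def2-TZVP, 38.9 kcal/mol at ωB97X-D/def2-TZVP and 33.9 kcal/mol at B3LYP-D3(BJ)/def2-TZVP. The blind forecast of 28.0 kcal/mol for the barrier in free energy (harmonic, 1 atm) above the separated molecules at B3LYP-D3(BJ)/def2-TZVP//B3LYP-D3(BJ)/def2-SVP in the gas phase was 5.9 kcal/mol too low.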